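Two molecules meet: `CC(C)(C)[N:6]=[N+:7]=[N-:3]` and `C[C:9](C)=[CH2:1]`. In the azide, a tert-butyl group sits on N6, N7 stands in the middle of the nitrogen chain, and N3 at the open end carries no substituent. In the alkene, C9 bears two methyl groups and C1 is a methylene end. Each end of the chain has to meet one alkene carbon, and the drawing allows two pairings.

The substituted carbon at terminal nitrogen path, `CC(C)(C)[N:6]=[N+:7]=[N-:3].C[C:9](C)=[CH2:1]>>CC(C)(C)[N:6]1[N:7]=[N:3][C:9](C)(C)[CH2:1]1`, forms N6-C1 and N3-C9 and ends in `CC1(C)CN(C(C)(C)C)N=N1`. The substituted carbon at substituted nitrogen path, `CC(C)(C)[N:6]=[N+:7]=[N-:3].C[C:9](C)=[CH2:1]>>CC(C)(C)[N:6]1[N:7]=[N:3][CH2:1][C:9]1(C)C`, forms N6-C9 and N3-C1 and ends in `CC(C)(C)[N:6]1[N:7]=[N:3][CH2:1][C:9]1(C)C`. On each path two bonds form, C1-C9 drops to a single bond, and N6-N7 drops to a single bond as well. The products are isomers, each with a ring of five atoms. In `C[C:9]1(C)[CH2:1][N:6](C(C)(C)C)[N:7]=[N:3]1` the nitrogen N6 with its tert-butyl group is bonded to the methylene carbon C1; in `CC(C)(C)[N:6]1[N:7]=[N:3][CH2:1][C:9]1(C)C` the same nitrogen is bonded to C9 with its two methyl groups.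

That leaves three questions open. What do the two transition states look like? How high is the barrier on each path? Do the two paths differ in anything else that the calculation can name?

Take the pairing of N3 with the methyl-bearing C9. At its saddle point, the reacting atoms form a ring of five atoms, and N6-C1 at the transition state of the substituted carbon at terminal nitrogen path, 2.16 Å, and N3-C9, 2.14 Å, are about the same. How far has each new bond come? Here the bond orders are of Wiberg's kind, in the IAO basis, at B3LYP-D3(BJ)/def2-SVP. On this path, N6-C1 has covered 35% of the way to its product bond order at the transition state of the substituted carbon at terminal nitrogen path, and N3-C9 has covered 36% of the way to its product bond order.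

Now the crossed pairing, with the methylene end C1 facing N3 and C9 facing the nitrogen that carries the tert-butyl group. Its reacting atoms also form a ring of five atoms, and the optimised structure shows that N3-C1 at the transition state of the substituted carbon at substituted nitrogen path, 2.03 Å, is shorter than N6-C9, 2.23 Å. For the progress of these two bonds, N6-C9 has covered 31% of the way to its product bond order at the transition state of the substituted carbon at substituted nitrogen path, and N3-C1 has covered 43% of the way to its product bond order.

Where do these saddle points stand between the separate molecules and the rings? In the calculation, the transition state is early in both paths.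

How high is each barrier? From here on, what follows is electronic energy at ωB97M-V/def2-TZVP on geometries from B3LYP-D3(BJ)/def2-SVP in the gas phase, with each barrier counted from the separated molecules, wherever nothing else is named. Set side by side, the barrier in electronic energy above the separated molecules at ωB97M-V/def2-TZVP//B3LYP-D3(BJ)/def2-SVP in the gas phase on the substituted carbon at terminal nitrogen path, 21.9 kcal/mol, and that on the substituted carbon at substituted nitrogen path, 22.4 kcal/mol, are about the same.

What does the gap between them come to? Put as one figure, the barrier in electronic energy above the separated molecules at ωB97M-V/def2-TZVP//B3LYP-D3(BJ)/def2-SVP in the gas phase of the substituted carbon at substituted nitrogen path and that of the substituted carbon at terminal nitrogen path lie 0.5 kcal/mol apart, which counts as about the same. On that figure, the substituted carbon at terminal nitrogen path and the substituted carbon at substituted nitrogen path lie too close to name a winner.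

The two rings themselves remain to be compared, with the methyl-bearing carbon on a different nitrogen in each. For the two products, the reaction energy in electronic energy between the separate, relaxed molecules of the two sides at ωB97M-V/def2-TZVP//B3LYP-D3(BJ)/def2-SVP in the gas phase on the substituted carbon at substituted nitrogen path, -25.7 kcal/mol, is higher than that on the substituted carbon at terminal nitrogen path, -30.5 kcal/mol.

One last question concerns the method that produced the geometries: what do the two barriers come to there? In the calculation, the barrier in electronic energy above the separated molecules at B3LYP-D3(BJ)/def2-SVP in the gas phase on the substituted carbon at terminal nitrogen path, 16.1 kcal/mol, and that on the substituted carbon at substituted nitrogen path, 16.1 kcal/mol, are about the same.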